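The bonds to be made and broken stand in `CO[C:5]1=[CH:10][C@H:4]2[O:7][C:2](=O)[C@@H:6]1[C:11](C=O)=[C:8]2C>>CO[c:5]1[cH:10][cH:4][c:8](C)[c:11](C=O)[cH:6]1.O=[C:2]=[O:7]`: none is made between atoms that were apart, while C6-C2 and C4-O7 both break, and that lets go of C2 and O7 as carbon dioxide. The starting material is a lactone: a ring of the carbons C4, C5, C10, C8, C11 and C6, with C4 and C6 linked a second way through O7 and C2. C2 is the lactone's carbonyl carbon, and O7 is its ring oxygen. C4 and C6 each carry one hydrogen. On one side of C6 stands C5, which carries a methoxy group and is double-bonded to C10, a carbon with one hydrogen. On the other side stands C11, which carries a formyl group and is double-bonded to C8, and C8 carries a methyl group and is joined to C4. The carbon ring comes out as a benzene ring, in which C6-C5, C6-C11, C10-C4 and C4-C8 gain double-bond character. O7-C2 rises to a double bond in the carbon dioxide.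

This reaction's class has a card (a summary in numbers, counted over reactions of one class), which rests on 47 reactions of our own computing; each is, as drawn, a retro-Diels-Alder loss of carbon dioxide from the bicyclic adduct of a 2-pyrone and an alkyne; without exception they start from the adduct of 2-pyrone, or a 2-pyrone with one group at position 3, 4, 5 or 6, and a disubstituted alkyne; in all they have 11 to 15 non-hydrogen atoms. Electronic energies throughout, at ωB97M-V/def2-TZVP//B3LYP-D3(BJ)/def2-SVP in the gas phase; barriers are measured from the minimum at the reactant end of the path. From 16.9 kcal/mol to 21.3 kcal/mol run the middle eight tenths of the card's barriers; the median of all is 19.2 kcal/mol. Estimating each member by the median of all the others gives a mean absolute error of 1.9 kcal/mol, and 68% of the members come out within two kcal/mol. The estimate for this reaction is 19.2 kcal/mol: the median of the members beside it. This reaction's barrier from the calculation itself is 19.6 kcal/mol. This barrier lies inside the span in which eight of ten of the card's barriers lie. 0.4 kcal/mol too low: so the estimate came out, a miss smaller than the card's mean error of 1.9 kcal/mol. At the saddle point, C6-C2 spans 1.67 Å to 1.81 Å over the card's middle eight tenths, is estimated at 1.74 Å and calculated at 1.71 Å; C4-O7 spans 1.88 Å to 1.96 Å over the card's middle eight tenths, is estimated at 1.93 Å and calculated at 1.97 Å.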